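In `CC(C)(C)[C@@:4]1(C(F)(F)F)[CH2:6][C:5](=O)[O:2]1`, the ring carbon C4 carries a tert-butyl group and a trifluoromethyl group and has no hydrogen. Its ring neighbours are the methylene carbon C6 and the ring oxygen O2. C5 joins C6 to O2 and bears a carbonyl oxygen outside the ring. The drawn ring has four members and holds an ester group.

How can such a ring come apart into two molecules? Two bonds of the ring must break, and they must lie opposite each other. A ring of this size has two such pairs, and that gives the fork.

One branch is the loss of carbon dioxide, `CC(C)(C)[C@@:4]1(C(F)(F)F)[CH2:6][C:5](=O)[O:2]1>>CC(C)(C)[C:4](C(F)(F)F)=[CH2:6].O=[C:5]=[O:2]`. C6-C5 and C4-O2 break. C6-C4 rises to a double bond, and O2-C5 gains double-bond character. The products are the alkene `C=C(C(C)(C)C)C(F)(F)F` and `O=C=O`.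

The other branch is the loss of a ketene, `CC(C)(C)[C@@:4]1(C(F)(F)F)[CH2:6][C:5](=O)[O:2]1>>CC(C)(C)[C:4](C(F)(F)F)=[O:2].O=[C:5]=[CH2:6]`. C6-C4 and O2-C5 break. C6-C5 rises to a double bond, and C4-O2 rises to a double bond. The products are the ketone `CC(C)(C)[C:4](=[O:2])C(F)(F)F` and the ketene `[CH2:6]=[C:5]=O`. C4 keeps its two groups on either branch, and C5 leaves with O2 on one and with C6 on the other.

Which branch should have the lower barrier, judging from the structures alone? The forecaster reasoned that carbon dioxide was an extremely stable molecule. It reasoned that the transition state on that path would already feel much of this stabilization. The forecaster thought that ketene was a high-energy cumulene. The forecaster argued that the ketene path would have to break a carbon-carbon bond, C6-C4, with little compensation. The forecaster reasoned that the trifluoromethyl group would resist positive charge at C4 and would raise both barriers. The forecaster argued that the group would leave the ranking alone, since it would act on the same atom in both paths. The forecaster expected that the loss of carbon dioxide path would have the lower barrier, and that a clear gap would separate the two paths.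

Energies are given in electronic energy at ωB97M-V/def2-TZVP//B3LYP-D3(BJ)/def2-SVP in the gas phase, unless something else is named, and a barrier is counted from the reactant at its lowest located minimum. The blind forecast that the loss of carbon dioxide path would have the lower barrier holds: the barrier in electronic energy above the reactant at its lowest located minimum at ωB97M-V/def2-TZVP//B3LYP-D3(BJ)/def2-SVP in the gas phase on the loss of a ketene path, 58.5 kcal/mol, is higher than that on the loss of carbon dioxide path, 44.5 kcal/mol. On the separation between the two paths, the blind forecast of 6.0 kcal/mol for the gap by which the loss of carbon dioxide path would lie below the other, both barriers taken in electronic energy above the reactant at its lowest located minimum at ωB97M-V/def2-TZVP//B3LYP-D3(BJ)/def2-SVP in the gas phase, came out 8.0 kcal/mol too small.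

The calculation finds that the barrier in electronic energy above the reactant at its lowest located minimum at ωB97M-V/def2-TZVP//B3LYP-D3(BJ)/def2-SVP in the gas phase of the loss of carbon dioxide path lies 14.0 kcal/mol below that of the loss of a ketene path. The loss of carbon dioxide path is favoured over the loss of a ketene path, of the paths computed.

What do the two product pairs come to, once the molecules stand apart? The reaction energy in electronic energy between the separate, relaxed molecules of the two sides at ωB97M-V/def2-TZVP//B3LYP-D3(BJ)/def2-SVP in the gas phase on the loss of carbon dioxide path, -8.2 kcal/mol, is lower than that on the loss of a ketene path, 32.2 kcal/mol.

How far have the breaking bonds come at each saddle point? Bond orders are Wiberg bond orders in the IAO basis, at B3LYP-D3(BJ)/def2-SVP. C6-C5 has made 43% of its change in bond order at the transition state of the loss of carbon dioxide path, and C4-O2 has made 78% of its change in bond order. At the transition state of the loss of carbon dioxide path, C6-C5 is less advanced than C4-O2.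

And the ring bonds of the other branch? C6-C4 has made 60% of its change in bond order at the transition state of the loss of a ketene path, and O2-C5 has made 69% of its change in bond order.

How do the two saddle points compare on average? The mean share of their change in bond order that the two breaking bonds have made at the transition state of the loss of a ketene path, 65%, and that at the transition state of the loss of carbon dioxide path, 61%, are about the same.

And how evenly do the two bonds of each pair go? The synchronicity at the transition state of the loss of a ketene path, 0.93, is larger than that at the transition state of the loss of carbon dioxide path, 0.71.

Where on the path do the two saddle points stand? The transition state is late in both paths.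

The method that supplied the geometries has its own barriers, and the barrier in electronic energy above the reactant at its lowest located minimum at B3LYP-D3(BJ)/def2-SVP in the gas phase on the loss of a ketene path, 54.7 kcal/mol, is higher than that on the loss of carbon dioxide path, 39.0 kcal/mol.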